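At the reactant end of the path stands a single bicyclic molecule, and the whole step is written `C[Si](C)(C)[C@:3]12[CH:4]=[CH:9][C@H:6]([O:1][C:10]1=O)[C:5](Br)=[CH:8]2>>C[Si](C)(C)[c:3]1[cH:4][cH:9][cH:6][c:5](Br)[cH:8]1.O=[C:10]=[O:1]`. As drawn, from left to right, this step is a retro-Diels-Alder loss of carbon dioxide from the bicyclic adduct of a 2-pyrone and an alkyne.

Its skeleton is a six-membered carbon ring spanned by a bridge of two atoms. Going round the ring, the atoms are C3, C4, C9, C6, C5 and C8. C3 carries the trimethylsilyl group and holds no hydrogen, while C5 carries the bromine. C4-C9 and C8-C5 are drawn as double bonds, and C3-C4, C3-C8, C9-C6 and C6-C5 as single bonds. The bridge runs from C3 through C10, the carbonyl carbon, and on through O1 to C6.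

Two bonds break, C3-C10 and C6-O1, and both belong to the bridge. C10 keeps its carbonyl oxygen and O1, and O1-C10 rises to a double bond in the same step. The two bridge atoms leave as `O=C=O`. The six ring atoms stay together and appear as the benzene ring of `C[Si](C)(C)[c:3]1[cH:4][cH:9][cH:6][c:5](Br)[cH:8]1`, with the silyl group and the bromine still on C3 and C5.

The two bridge bonds are the ones to watch, by energy and by bond order. Unless something else is named, an energy here is an electronic energy at B3LYP-D3(BJ)/def2-SVP in the gas phase, and a barrier is counted from the minimum at the reactant end of the path. By bond order is meant the Wiberg bond order in the IAO basis, by charge the IAO charge. The path has a single stage.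

Where along the path does the transition state lie? The transition state comes at 35% of the stretch of the path in which the bonds change.

How high is the transition state, and how do C3-C10 and C6-O1 stand there? At 35% of the stretch of the path in which the bonds change the electronic energy at B3LYP-D3(BJ)/def2-SVP in the gas phase is 15.0 kcal/mol above the minimum at the reactant end of the path, with C3-C10 at 1.77 Å (bond order 0.64), C6-O1 at 1.91 Å (0.46). The climb comes out as a barrier of 15.0 kcal/mol in electronic energy above the minimum at the reactant end of the path at B3LYP-D3(BJ)/def2-SVP in the gas phase. Beside it stands a barrier of 19.8 kcal/mol in electronic energy above the minimum at the reactant end of the path at ωB97M-V/def2-TZVP//B3LYP-D3(BJ)/def2-SVP in the gas phase.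

How far have the two breaking bonds come by that point? The two breaking bonds have made 39% of their change in bond order at the transition state, on average: by that measure (under 40% early, over 60% late) it is early; where it lies on the way, in per cent of the stretch, is another measure.

Then the bonds to look at are again C3-C10 and C6-O1. At 98% of the stretch of the path in which the bonds change the electronic energy at B3LYP-D3(BJ)/def2-SVP in the gas phase is 25.4 kcal/mol below the minimum at the reactant end of the path, with C3-C10 at 2.37 Å (bond order 0.08), C6-O1 at 2.38 Å (0.02). At 98% of that stretch the path is not yet at its end: the energy there lies 28.9 kcal/mol above the minimum at the product end of the path. The step as a whole has a reaction energy of -54.3 kcal/mol in electronic energy between the minima at the two ends of the path at B3LYP-D3(BJ)/def2-SVP in the gas phase.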